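`[H]/[N:1]=[C:3](\C=C)[CH:9]([C:4]#C)[NH2:7]`

A: Start with the bonds. C3-C4 forms and N1-H7 forms. C9-C4 breaks and N7-H7 breaks. The reactant is `[H]/[N:1]=[C:3](\C=C)[CH:9]([C:4]#C)[NH2:7]` and the product is `[H]/[N:7]=[CH:9]/[C:3](C=C)([C:4]#C)[NH2:1]`.

B: Then the ethynyl group, attached through C4, leaves C9 and ends on the neighbouring carbon C3, while H7 passes from the amine nitrogen N7 to the imine nitrogen N1. What happens to the two carbon-nitrogen bonds?

A: As drawn, C9-N7 rises to a double bond and C3-N1 drops to a single bond. The imine and the amine trade places across the bond between C3 and C9.

B: And the reacting atoms?

A: They form a ring of six atoms at the transition state. That leaves several open questions. Do the hydrogen transfer and the carbon shift go in one motion, or does one pair of bonds change ahead of the other? Where on the path does the transition state lie? How high is the barrier?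

B: Fix the conventions, then walk the path from the reactant end.

A: For the energies, the level is B3LYP-D3(BJ)/def2-SVP in the gas phase and the energies are given in electronic energy, unless something else is named; a barrier is counted from the minimum at the reactant end of the path. For the bonds, the bond orders are of Wiberg's kind, in the IAO basis.

B: Look at H7 between its two nitrogens, and at C4 between its two carbons, a quarter of the way along.

A: In the calculation, 25% into the stretch of the path in which the bonds change, the electronic energy at B3LYP-D3(BJ)/def2-SVP in the gas phase stands at 45.7 kcal/mol above the minimum at the reactant end of the path; C3-C4 is 2.17 Å long (bond order 0.11), N1-H7 is 1.10 Å long (0.66), C9-C4 is 1.54 Å long (0.89), N7-H7 is 1.65 Å long (0.23).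

B: Is there a statement on the two bonds to H7 themselves?

A: Yes: along the path N7-H7 and N1-H7 change together.

B: And the hydrogen transfer set against the carbon shift?

A: As for the sequence, along the path N1-H7 changes before C3-C4, and along the path C9-C4 lags behind N7-H7.

B: Are there separate stages on the way?

A: By the computed profile, the path has a single stage.

B: Where is the top?

A: On the same scale, the transition state comes at 50% of the stretch of the path in which the bonds change.

B: How does it rank by bond progress?

A: Here judged by how far the bond changes have come, the transition state is late.

B: Now the height.

A: The path's own top corresponds to a barrier of 51.5 kcal/mol in electronic energy above the minimum at the reactant end of the path at B3LYP-D3(BJ)/def2-SVP in the gas phase. A single-point energy on the same geometries yields a barrier of 55.3 kcal/mol in electronic energy above the minimum at the reactant end of the path at ωB97M-V/def2-TZVP//B3LYP-D3(BJ)/def2-SVP in the gas phase.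

B: Then go on to the product end. What to check there is where C4 stands relative to C3 and C9, and how distant H7 is from N7.

A: At that end, 96% into the stretch of the path in which the bonds change, the electronic energy at B3LYP-D3(BJ)/def2-SVP in the gas phase stands at 23.5 kcal/mol above the minimum at the reactant end of the path; C3-C4 is 1.66 Å long (bond order 0.84), N1-H7 is 1.02 Å long (0.87), C9-C4 is 2.14 Å long (0.09), N7-H7 is 2.09 Å long (0.04).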